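Which bonds have to be made and broken between the labelled atoms of `[CH:1]#[N+:6][NH-:3].CO/[CH:8]=[CH:5]/[N+](=O)[O-]>>CO[C@H:8]1[NH:3][N:6]=[CH:1][C@@H:5]1[N+](=O)[O-]`?

As drawn, from left to right, this step is a 1,3-dipolar cycloaddition of a nitrile imine to an alkene.

Two bonds have to be made, C1-C5 and N3-C8, and no pair of bonded atoms comes apart. The left-hand molecule, the nitrile imine `[CH:1]#[N+:6][NH-:3]`, is an open chain of three heavy atoms: C1, N6 and N3. C1 carries one hydrogen and is triple-bonded to N6, which bears a formal positive charge; N3 carries one hydrogen and a formal negative charge. The partner, the alkene `CO/[CH:8]=[CH:5]/[N+](=O)[O-]`, has the double bond C5-C8. C8 carries a methoxy group and one hydrogen, C5 a nitro group and one hydrogen, and the two groups stand trans across the double bond. The new bonds join the ends of the chain to the ends of the double bond: C1 to the nitro-bearing carbon, N3 to the methoxy-bearing carbon. On the product side stands one molecule, `CO[C@H:8]1[NH:3][N:6]=[CH:1][C@@H:5]1[N+](=O)[O-]`, with a ring of five atoms: C1, C5, C8, N3 and N6. C5-C8 drops to a single bond. The triple bond C1-N6 appears as a double bond in the ring. The formal charges on N6 and N3 are gone, and C5 and C8 are stereocentres in the product.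

The comparison is of electronic energies in the gas phase; the geometries come from B3LYP-D3(BJ)/def2-SVP and stay the same at both levels; reaction energies are differences between the separate, relaxed molecules of the two sides. At M06-2X/def2-TZVP this step's reaction energy is -60.7 kcal/mol; at ωB97M-V/def2-TZVP it is -64.7 kcal/mol: a shift of -4.0 kcal/mol. For this class (323 counted steps), the same change of level shifts the reaction energy by -3.4 kcal/mol in the median, by -4.1 kcal/mol to -2.9 kcal/mol in eight of ten; this step is among those counted and lies inside that span. Given a further step of the class, take 3.4 kcal/mol off its reaction energy at M06-2X/def2-TZVP to estimate the one at ωB97M-V/def2-TZVP, with a margin of 0.7 kcal/mol, that span's farthest reach from its median; the margin tells how well the one level can stand in for the other in this class, not how accurate either is. This step by the rule: -60.7 kcal/mol less 3.4 kcal/mol comes to -64.1 kcal/mol; at ωB97M-V/def2-TZVP the calculation gives -64.7 kcal/mol; the difference, 0.6 kcal/mol, is inside the margin.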